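`FC(F)(F)[C:6]1=[CH:8][C@@H:3](c2ccccc2)[N:2]=[N:9][CH2:7]1`

C3-N2 and C7-N9 are the two bonds that have to break in `FC(F)(F)[C:6]1=[CH:8][C@@H:3](c2ccccc2)[N:2]=[N:9][CH2:7]1>>FC(F)(F)[C:6](/[CH:8]=[CH:3]\c1ccccc1)=[CH2:7].[N:2]#[N:9]`. As drawn, from left to right, this step is a retro-Diels-Alder loss of dinitrogen from a 3,6-dihydropyridazine to a diene. On the left stands a single molecule, `FC(F)(F)[C:6]1=[CH:8][C@@H:3](c2ccccc2)[N:2]=[N:9][CH2:7]1`, a six-membered ring with a nitrogen-nitrogen double bond and a carbon-carbon double bond in it. Two saturated ring carbons, C3 and C7, separate those double bonds. C3 is the stereocentre of the molecule: it carries the phenyl group and a hydrogen. C7 is a ring methylene with two hydrogens. C6 carries the trifluoromethyl group, and C8 a single hydrogen. On the right stand two molecules. One is `[N:2]#[N:9]`, dinitrogen, made of N2 and N9, where N9-N2 rises to a triple bond. The other is `[CH2:7]=[C:6](/[CH:8]=[CH:3]\c1ccccc1)C(F)(F)F`, an open chain whose four chain carbons are the four ring carbons of the left side, in the order C7, C6, C8, C3. No pair of atoms that is unbonded on the left is bonded on the right. C6-C7 rises to a double bond, with C7 as a methylene end. C3-C8 rises to a double bond, and C8-C6 drops to a single bond. Across C3-C8 the phenyl group and C6 stand cis as drawn. C3 is a stereocentre on the left side alone. Energies, geometries and harmonic frequencies alike come from B3LYP-D3(BJ)/def2-SVP, gas phase; throughout this class one molecule becomes two; both reaction energies are differences between the separate, relaxed molecules of the two sides, product side less reactant side. This step's reaction energy is -30.5 kcal/mol in electronic energy and -34.5 kcal/mol with zero-point energy: a correction of -4.0 kcal/mol. The correction is a change in zero-point energy, the energy that every vibration keeps even at absolute zero: where one molecule splits, some of its vibrations turn into translation and rotation of the two parts, which takes from the product side's zero-point energy. Across all classes, over 8,144 computed steps in which one molecule becomes two (none larger than 24 non-hydrogen atoms), the median correction is -3.8 kcal/mol, four in five from -5.0 kcal/mol to -2.4 kcal/mol; for a step whose class is not counted, that gives: electronic reaction energy less 3.8 kcal/mol, margin 1.4 kcal/mol. In this one class 345 steps are counted: median correction -4.0 kcal/mol, four fifths of them between -4.3 kcal/mol and -3.7 kcal/mol; this step's own correction lies inside that range. Knowing the class sharpens the estimate: take 4.0 kcal/mol off the electronic reaction energy of a further step to reach the one with zero-point energy, margin 0.3 kcal/mol, as far as that range reaches from the median; what the margin covers is the correction's spread, not the error of a reaction energy. The coarser rule, worked on this step, gives -34.3 kcal/mol where the calculation has -34.5 kcal/mol: 0.2 kcal/mol apart, inside the coarser rule's margin of 1.4 kcal/mol. The class's rule on this step: -30.5 kcal/mol less 4.0 kcal/mol gives -34.5 kcal/mol, which is the computed value to the tenth; here the class's rule comes nearer. B3LYP-D3(BJ)/def2-SVP puts this step's electronic reaction energy too high: on the same geometries ωB97M-V/def2-TZVP gives -35.6 kcal/mol.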